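Notes on the fork. Every path starts from the same two molecules, `Br[c:2]1[cH:9][cH:7]o[cH:8]1` and `NC(=O)[CH:5]=[CH2:4]`. In the ring molecule, C7 and C8 are the two carbons bonded to oxygen, and C8 is also bonded to C2, which carries the bromine. In the other molecule, C5 carries the amide group and C4 is the methylene end. Two bonds form in every path, and the pairing is what differs. On the meta paths C7-C4 and C8-C5 form, as in `Br[c:2]1[cH:9][cH:7]o[cH:8]1.NC(=O)[CH:5]=[CH2:4]>>NC(=O)[C@H:5]1[C@@H:8]2O[C@@H:7]([CH:9]=[C:2]2Br)[CH2:4]1`. On the para paths C7-C5 and C8-C4 form, as in `Br[c:2]1[cH:9][cH:7]o[cH:8]1.NC(=O)[CH:5]=[CH2:4]>>NC(=O)[C@H:5]1[C@H:7]2O[C@H:8]([C:2](Br)=[CH:9]2)[CH2:4]1`. In all of them C9-C2 rises to a double bond, C7-C9 drops to a single bond, C2-C8 drops to a single bond, and C4-C5 drops to a single bond. Each pairing then comes under two names, endo and exo. The product sides are `NC(=O)[C@@H]1C[C@@H]2C=C(Br)[C@H]1O2` for endo meta, `NC(=O)[C@H]1C[C@@H]2C=C(Br)[C@H]1O2` for exo meta, `NC(=O)[C@@H]1C[C@@H]2O[C@H]1C=C2Br` for exo para and `NC(=O)[C@@H]1C[C@H]2O[C@@H]1C=C2Br` for endo para.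

Open questions: how far have the forming bonds come at each transition state, how high is each barrier, and do the four barriers separate?

At every transition state the reacting atoms form a ring of six atoms, and in all four the amide carbonyl group is s-cis to the reacting C4-C5 double bond. Charges are IAO charges and bond orders are Wiberg bond orders in the IAO basis, at B3LYP-D3(BJ)/def2-SVP. Start with endo meta, where C7-C4 and C8-C5 are forming: the two forming bonds have made 45% of their change in bond order on average at the transition state of the endo meta path. Exo meta forms C7-C4 and C8-C5 too, and the two forming bonds have made 45% of their change in bond order on average at the transition state of the exo meta path. Over on exo para, with C7-C5 and C8-C4 forming, the two forming bonds have made 44% of their change in bond order on average at the transition state of the exo para path. Endo para forms C7-C5 and C8-C4 as well, and the two forming bonds have made 44% of their change in bond order on average at the transition state of the endo para path.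

Now the barriers. The level is ωB97M-V/def2-TZVP//B3LYP-D3(BJ)/def2-SVP in the gas phase and the energies are given in electronic energy, unless something else is named; a barrier is counted from the separated molecules. Taking the paths in turn, the calculation has a barrier of 17.6 kcal/mol in electronic energy above the separated molecules at ωB97M-V/def2-TZVP//B3LYP-D3(BJ)/def2-SVP in the gas phase on the endo meta path. Next comes a barrier of 18.1 kcal/mol in electronic energy above the separated molecules at ωB97M-V/def2-TZVP//B3LYP-D3(BJ)/def2-SVP in the gas phase on the exo meta path. After that stands a barrier of 17.9 kcal/mol in electronic energy above the separated molecules at ωB97M-V/def2-TZVP//B3LYP-D3(BJ)/def2-SVP in the gas phase on the exo para path. The remaining one is a barrier of 16.7 kcal/mol in electronic energy above the separated molecules at ωB97M-V/def2-TZVP//B3LYP-D3(BJ)/def2-SVP in the gas phase on the endo para path.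

Do the two endo paths separate? The barrier in electronic energy above the separated molecules at ωB97M-V/def2-TZVP//B3LYP-D3(BJ)/def2-SVP in the gas phase of the endo para path and that of the endo meta path lie 0.9 kcal/mol apart, which counts as about the same. The endo para path and the endo meta path lie too close to name a winner. Setting exo para beside endo para, the barrier in electronic energy above the separated molecules at ωB97M-V/def2-TZVP//B3LYP-D3(BJ)/def2-SVP in the gas phase on the exo para path, 17.9 kcal/mol, is higher than that on the endo para path, 16.7 kcal/mol. Endo para beside exo meta: the barrier in electronic energy above the separated molecules at ωB97M-V/def2-TZVP//B3LYP-D3(BJ)/def2-SVP in the gas phase on the endo para path, 16.7 kcal/mol, is lower than that on the exo meta path, 18.1 kcal/mol. For endo meta and exo para, the barrier in electronic energy above the separated molecules at ωB97M-V/def2-TZVP//B3LYP-D3(BJ)/def2-SVP in the gas phase on the endo meta path, 17.6 kcal/mol, and that on the exo para path, 17.9 kcal/mol, are about the same. The four paths span a range of 1.4 kcal/mol between the lowest and the highest value of the barrier in electronic energy above the separated molecules at ωB97M-V/def2-TZVP//B3LYP-D3(BJ)/def2-SVP in the gas phase in the series.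

What sets the transition states apart? Where does each one stand on its path? The transition state is central in all four paths. How even are the two forming bonds? In rising order of the synchronicity at the transition state: the endo para path, 0.77, and the exo para path, 0.77, and the endo meta path, 0.78, about the same; the exo meta path, 0.86. Which new bond has come further on the para paths? At the transition state of the exo para path, C7-C5 is less advanced than C8-C4, and C8-C4 is further along than C7-C5 at the transition state of the endo para path.

And the charges on C4 and C5? Endo meta shows -0.26 e on C4 at the transition state of the endo meta path and -0.23 e on C5. Exo meta shows -0.27 e on C4 at the transition state of the exo meta path and -0.22 e on C5. Exo para shows -0.26 e on C4 at the transition state of the exo para path and -0.23 e on C5. Endo para shows -0.26 e on C4 at the transition state of the endo para path and -0.24 e on C5.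

And the product sides? In rising order of the reaction energy in electronic energy between the separate, relaxed molecules of the two sides at ωB97M-V/def2-TZVP//B3LYP-D3(BJ)/def2-SVP in the gas phase: the exo para path, -18.9 kcal/mol, and the exo meta path, -18.6 kcal/mol, about the same; the endo para path, -17.1 kcal/mol, and the endo meta path, -16.9 kcal/mol, about the same.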